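`C[Si](C)(C)[C:7]([C@@H:8](F)[CH2:4][CH:9]=[CH2:5])=[CH2:1]`

The ring to watch has six atoms at the saddle point, C1, C7, C8, C4, C9 and C5, and it takes a boat shape. The step as drawn is `C[Si](C)(C)[C:7]([C@@H:8](F)[CH2:4][CH:9]=[CH2:5])=[CH2:1]>>C[Si](C)(C)/[C:7](=[CH:8]\F)[CH2:1][CH2:5][CH:9]=[CH2:4]`. As drawn, from left to right, this step is a Cope rearrangement.

Read the reactant from one end. C1 is the methylene end of a double bond to C7, and C7 also carries the trimethylsilyl group. C7 is bonded to C8, which bears the fluorine. C8 is bonded to C4, C4 to C9, and C9 is double-bonded to the terminal carbon C5. Across the drawing, the new bond C5-C1 forms and C4-C8 breaks. C7-C1 drops to a single bond and C5-C9 drops to a single bond, while C8-C7 rises to a double bond and C9-C4 rises to a double bond. The fluorine ends up on C8, a carbon of a double bond, and the silyl group sits on the other carbon of that bond, C7. The product is an open chain, as the reactant is.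

A barrier in a paper always belongs to some level. The saddle point and the minima on both sides were optimised at B3LYP-D3(BJ)/def2-SVP, and every other level here is a single point on those geometries. What does each of the other levels do to the barrier for this step? How high is the barrier at each of them? And where do the reactant and the product lie against each other?

For what comes next, the level is B3LYP-D3(BJ)/def2-SVP in the gas phase, the energies are given in electronic energy and a barrier is counted from the reactant at its lowest located minimum, unless something else is named.

The shifts come first, beginning with the dispersion term. At B3LYP-D3(BJ)/def2-SVP, in electronic energy, the D3(BJ) dispersion term lowers the barrier, counted from the reactant at its lowest located minimum, by 2.7 kcal/mol. Turning to another basis set, from B3LYP-D3(BJ)/def2-SVP to B3LYP/6-31G(d)//B3LYP-D3(BJ)/def2-SVP the barrier, counted from the reactant at its lowest located minimum, rises by 2.8 kcal/mol (this shift includes the effect of dropping the dispersion correction); both barriers are in electronic energy in the gas phase. Two other functionals stand beside these. With the first of them, from B3LYP-D3(BJ)/def2-SVP to PBE0-D3(BJ)/def2-TZVP//B3LYP-D3(BJ)/def2-SVP the barrier, counted from the reactant at its lowest located minimum, rises by 1.3 kcal/mol; both barriers are in electronic energy in the gas phase. With the second, from B3LYP-D3(BJ)/def2-SVP to M06-2X/6-311+G(d,p)//B3LYP-D3(BJ)/def2-SVP the barrier, counted from the reactant at its lowest located minimum, rises by 5.6 kcal/mol; both barriers are in electronic energy in the gas phase.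

Now the barriers themselves, in that order of levels. In the calculation, the geometry's own level gives a barrier of 39.7 kcal/mol above the reactant at its lowest located minimum, in electronic energy at B3LYP-D3(BJ)/def2-SVP in the gas phase. With the dispersion term left out, the figure is a barrier of 42.4 kcal/mol above the reactant at its lowest located minimum, in electronic energy at B3LYP/def2-SVP//B3LYP-D3(BJ)/def2-SVP in the gas phase. The other basis set gives a barrier of 42.5 kcal/mol above the reactant at its lowest located minimum, in electronic energy at B3LYP/6-31G(d)//B3LYP-D3(BJ)/def2-SVP in the gas phase. The first of the other two functionals gives a barrier of 41.0 kcal/mol above the reactant at its lowest located minimum, in electronic energy at PBE0-D3(BJ)/def2-TZVP//B3LYP-D3(BJ)/def2-SVP in the gas phase. The second gives a barrier of 45.3 kcal/mol above the reactant at its lowest located minimum, in electronic energy at M06-2X/6-311+G(d,p)//B3LYP-D3(BJ)/def2-SVP in the gas phase.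

That leaves the two ends of the step. The optimised minima carry a reaction energy of -0.2 kcal/mol between the reactant and the product, each at its lowest located minimum, in electronic energy at B3LYP-D3(BJ)/def2-SVP in the gas phase. With the dispersion term left out, the figure is a reaction energy of -0.6 kcal/mol between the reactant and the product, each at its lowest located minimum, in electronic energy at B3LYP/def2-SVP//B3LYP-D3(BJ)/def2-SVP in the gas phase. The other basis set gives a reaction energy of -0.2 kcal/mol between the reactant and the product, each at its lowest located minimum, in electronic energy at B3LYP/6-31G(d)//B3LYP-D3(BJ)/def2-SVP in the gas phase. The next functional gives a reaction energy of -1.2 kcal/mol between the reactant and the product, each at its lowest located minimum, in electronic energy at PBE0-D3(BJ)/def2-TZVP//B3LYP-D3(BJ)/def2-SVP in the gas phase. The remaining level gives a reaction energy of 0.6 kcal/mol between the reactant and the product, each at its lowest located minimum, in electronic energy at M06-2X/6-311+G(d,p)//B3LYP-D3(BJ)/def2-SVP in the gas phase.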